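Notes to self on this step. Start at the reactant end of the path, with the ring whole; the reaction as drawn is `COC(=O)[C:7]1=[C:1](c2ccccc2OC)[O:9][C:8](=[O:6])[C:5]1=[O:4]>>COC(=O)[C:7]([C:1](c1ccccc1OC)=[O:9])=[C:5]=[O:4].[C-:8]#[O+:6]`. As drawn, from left to right, this step is a loss of carbon monoxide from a furan-2,3-dione to an alpha-oxoketene.

Reading the reactant off the labels. It holds a five-membered ring with a single oxygen in it. Going round the ring: C1, O9, C8, C5, C7, and back to C1. C1 and C7 share the ring's carbon-carbon double bond. C1 carries the aryl ring, whose methoxy group stands ortho, and also O9. C7 carries the methyl ester. C8 is a carbonyl carbon with O6 on it, bonded to O9 on one side and to C5 on the other. C5 is a second carbonyl carbon, with O4 on it, and it is bonded to C7.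

Two bonds break: O9-C8 and C8-C5. Both belong to C8, so C8 leaves with O6 still on it, drawn as `[C-:8]#[O+:6]`, and C8-O6 rises to a triple bond. What stays behind is the open chain `COC(=O)[C:7](=[C:5]=[O:4])[C:1](=[O:9])c1ccccc1OC`. In that chain O9-C1 gains double-bond character, O9 being a ketone oxygen on C1 there. C7-C1 drops to a single bond. C5-C7 rises to a double bond, and C7, C5 and O4 make up the ketene unit. C7 keeps its ester and C1 keeps its aryl ring, and the methoxy group stands unchanged in the drawing. Counting what leaves: one carbon and one oxygen, C8 and O6.

For energies in these notes, energies are given in electronic energy at B3LYP-D3(BJ)/def2-SVP in the gas phase, unless something else is named, and a barrier is counted from the minimum at the reactant end of the path. For the bonds, bond orders are Wiberg bond orders in the IAO basis.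

Where does the transition state lie? The transition state lies at 47% of the stretch of the path in which the bonds change. Judged by how far the bond changes have come, the transition state is late. Check O9-C8 and C8-C5 there: at 47% of the stretch of the path in which the bonds change the electronic energy at B3LYP-D3(BJ)/def2-SVP in the gas phase is 29.7 kcal/mol above the minimum at the reactant end of the path, with O9-C8 at 2.07 Å (bond order 0.24), C8-C5 at 2.10 Å (0.34).

How high is the barrier? The calculation gives a barrier in electronic energy above the minimum at the reactant end of the path at B3LYP-D3(BJ)/def2-SVP in the gas phase that comes to 29.7 kcal/mol, alongside a barrier in electronic energy above the minimum at the reactant end of the path at ωB97M-V/def2-TZVP//B3LYP-D3(BJ)/def2-SVP in the gas phase that comes to 28.3 kcal/mol. Along the path the bonds change in one stage.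

Back to O9-C8 and C8-C5 for the next point: at 98% of the stretch of the path in which the bonds change the electronic energy at B3LYP-D3(BJ)/def2-SVP in the gas phase is 23.8 kcal/mol above the minimum at the reactant end of the path, with O9-C8 at 2.50 Å (bond order 0.06), C8-C5 at 2.74 Å (0.04). At 98% of that stretch the path is not yet at its end: the energy there lies 6.7 kcal/mol above the minimum at the product end of the path. The step comes out with a reaction energy of 17.1 kcal/mol in electronic energy between the minima at the two ends of the path at B3LYP-D3(BJ)/def2-SVP in the gas phase. With the geometries unchanged, a better level, ωB97M-V/def2-TZVP, gives this step a reaction energy of +9.9 kcal/mol.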